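Put yourself in the forecaster's place. It could see the structures, the bonds that change, the level and the medium; it could see no number from the calculation, neither an energy nor a length.

Read the reactant atom by atom: `O=[C:1]1[CH2:5][C:4](c2cc(F)cc(F)c2)=[CH:8][CH2:3][O:6]1`. It has a six-membered ring with one oxygen in it, a carbonyl group and one carbon-carbon double bond. In the labels, C1 is the carbonyl carbon, joined to O6 and to the methylene carbon C5. C5 is joined to C4, which carries the difluorophenyl group, and C4 is double-bonded to C8. C8 is joined to the methylene carbon C3, and C3 is joined to O6.

Which bonds change? C5-C1 breaks and C3-O6 breaks. C5-C4 rises to a double bond, C8-C3 rises to a double bond and O6-C1 rises to a double bond, while C4-C8 drops to a single bond. What comes out is carbon dioxide, `O=C=O`, and the diene `C=CC(=C)c1cc(F)cc(F)c1`.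

The step drawn here, read from left to right, is a retro-hetero-Diels-Alder loss of carbon dioxide from a 3,6-dihydro-2-pyranone to a diene.

What did the forecaster make of this? The forecaster reasoned that the ester linkage in the ring was stable. It reasoned that the payoff of carbon dioxide and a conjugated diene would come only at the end of the path. The forecaster inferred its figure for the barrier from those two points.

And the geometry? The forecaster argued that cleavage of C3-O6 would get the most direct help from lone-pair donation and from growing carbonyl character at C1. It reasoned, mistakenly, that the electron-poor aryl group on C4 would make C5 reluctant to bear negative charge; such a group would, if anything, stabilise that charge inductively. In the forecaster's view C5-C1 would trail at the saddle point while C3-O6 would be well on its way. The forecaster assigned a length to each of the two bonds on that reasoning. The forecaster concluded that the transition state would be central overall.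

Now you can open the calculation. The level is ωB97M-V/def2-TZVP//B3LYP-D3(BJ)/def2-SVP in the gas phase and the energies are given in electronic energy, unless something else is named; a barrier is counted from the minimum at the reactant end of the path. What separates the two ends of the path? The step comes with a 0.2 kcal/mol reaction energy in electronic energy between the minima at the two ends of the path at ωB97M-V/def2-TZVP//B3LYP-D3(BJ)/def2-SVP in the gas phase. And the saddle point between them? The calculation finds a barrier of 43.2 kcal/mol in electronic energy above the minimum at the reactant end of the path at ωB97M-V/def2-TZVP//B3LYP-D3(BJ)/def2-SVP in the gas phase. The blind forecast of 44.0 kcal/mol for the barrier in electronic energy above the minimum at the reactant end of the path at ωB97M-V/def2-TZVP//B3LYP-D3(BJ)/def2-SVP in the gas phase was 0.8 kcal/mol too high, which counts as a hit.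

Next, take the breaking bonds one at a time, the carbon-carbon bond to begin with. Here you go from C5-C1 at 1.52 Å at the reactant end of the path to C5-C1 at 1.72 Å at the transition state. The forecast of 2.30 Å for C5-C1 was 0.58 Å too long.

What about the carbon-oxygen bond? The optimised structures have C3-O6 at 1.43 Å at the reactant end of the path and C3-O6 at 2.22 Å at the transition state. The forecast of 2.05 Å for C3-O6 was 0.17 Å too short.

Lengths are one ruler, and you have two more. The charges are IAO charges and the bond orders are of Wiberg's kind, in the IAO basis, at B3LYP-D3(BJ)/def2-SVP. Look at the two atoms of the breaking carbon-oxygen bond. O6 carries -0.33 e on O6 at the reactant end of the path and -0.44 e on O6 at the transition state. Its partner C3 has -0.05 e on C3 at the reactant end of the path and -0.10 e on C3 at the transition state.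

Turn now to the bonds around the ring. The saddle point shows a C5-C4 bond order of 1.23, a C8-C3 bond order of 1.53 and an O6-C1 bond order of 1.50. Next to them comes a C4-C8 bond order of 1.36. The two breaking bonds stand at a C5-C1 bond order of 0.66 and a C3-O6 bond order of 0.27.

How far has each of those two come? C5-C1 has made 31% of its change in bond order, and C3-O6 has made 71% of its change in bond order. Which one moves sooner along the path? Along the path C3-O6 changes before C5-C1, and the path has a single stage.

Where does that leave the saddle point as a whole? On average the two breaking bonds stand at 51% of their change in bond order at the transition state. The blind forecast that the transition state would be central holds: the saddle point is central.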